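What barrier does this step have, and what are the lengths of the two changing bonds at the saddle point?

The forecaster saw the structures and the bonds that change, along with the level and the medium, and it saw no number of the calculation. The step as drawn is `[N+](=O)(c1cc(Br)cc([C@H]2C3C(=O)C(C)(CCC=3NC(C)=C2C(=O)OCC(C)C)C)[c:4]1[O-:6])[O-].c1cc(F)ccc1[CH2:9][Br:2]>>O(C(=O)C1=C(NC2CCC(C)(C(=O)C=2[C@@H]1c1cc(Br)cc([c:4]1[O:6][CH2:9]c1ccc(F)cc1)[N+](=O)[O-])C)C)CC(C)C.[Br-:2]`. The drawing shows a displacement of halide from an alkyl halide by an aryloxide. O6 carries the formal negative charge and is bonded to C4 of a benzene ring in the substrate. C9 is the methylene carbon of the fluorobenzyl bromide and bears Br2. O6-C9 forms and C9-Br2 breaks.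

The forecaster pictured O6 attacking the back of C9 with bromide leaving on the opposite side. The forecaster argued that the benzylic carbon would favour substitution. The forecaster reasoned that part of the attraction between the two partners would be given up at the saddle point. The forecaster judged the oxygen a poor nucleophile, and it reasoned that the ortho nitro group would pull charge strongly from it. The para bromine was thought to add a further withdrawal. The forecaster concluded that this delocalised oxygen would need noticeably more than a plain phenoxide. The forecaster reasoned that a stabilised nucleophile and a good leaving bromide should give a fairly balanced and slightly loose transition state. The forming bond should stand well beyond its final length, and the breaking bond should be clearly stretched.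

A neural network potential named OrbMol v2 yielded both energies and geometries. In this answer, the measure is gas-phase free energy (298 K and 1 atm, low modes treated after Grimme), from the complex of the two partners, if nothing else is said. For this step the computation yields a barrier that comes to 19.5 kcal/mol. The blind guess of 17.0 kcal/mol for the barrier lies 2.5 kcal/mol under the calculated value. The barrier comes from one initial conformer.

Next comes the structure of the saddle point. For its bonds, GFN2-xTB gave the Wiberg bond orders and the charges. Around C9 the optimised structure shows an angle O6-C9-Br2 of 168° in the transition state. The two bonds at C9 carry a bond order of 0.36 for O6-C9 at the transition state and a bond order of 0.45 for C9-Br2. The bond from the ring to the oxygen comes with a bond order of 1.33 for C4-O6. Between the two molecules, the substrate has given up charge at the saddle point, and the fluorobenzyl bromide has taken up charge at the transition state.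

Now the lengths. For the bond that forms, the computed structures give O6-C9 measuring 1.45 Å at the path's end and an O6-C9 distance of 1.96 Å at the transition state. The guess of 2.00 Å for O6-C9 is 0.04 Å longer than the calculated value. For the bond that breaks, the computed values are a C9-Br2 distance of 1.96 Å in the path's first minimum and a C9-Br2 distance of 2.55 Å at the saddle point. The guess of 2.35 Å for C9-Br2 is 0.20 Å shorter than the calculated value. The potential was fitted to ωB97M-V with def2-TZVPD.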